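Which bonds change in the step `CC[O:3][C:2]1(COC(C)C)[N:1]=[N:6]1>>CC[O:3][C:2]COC(C)C.[N:1]#[N:6]`, and what barrier belongs to it? C2 is a ring carbon with two groups outside the ring: an ethoxy group, attached through O3, and an isopropoxymethyl group, attached through its methylene carbon. The ring has three atoms, C2, N1 and N6, and the two nitrogens, joined to each other by a double bond, bear no substituent. As drawn, from left to right, this step is a loss of dinitrogen from a diazirine to a carbene. One molecule gives two in this step, and no atom in the drawn reactant or in either drawn product carries a formal charge. Two bonds break, C2-N1 and C2-N6, and both start from the same carbon, which holds four bonds in the reactant. N1-N6 rises to a triple bond, and N1 and N6 leave as a separate molecule of dinitrogen. C2 ends with two bonds, one to O3 and one to the methylene carbon, and is the carbene carbon of the product.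

In this class one molecule passes through the saddle point; its barriers here are measured from the reactant at its lowest located minimum, at B3LYP-D3(BJ)/def2-SVP, gas phase, on that level's own geometries and harmonic frequencies. The energy that vibrations keep at absolute zero, the zero-point energy, differs between starting point and saddle point: that difference is added to the electronic barrier. This step shows 25.1 kcal/mol as electronic barrier and 23.0 kcal/mol with zero-point energy, hence a correction of -2.1 kcal/mol. With 106 of the class's steps counted the median correction is -2.2 kcal/mol; four in five range from -2.4 kcal/mol to -1.7 kcal/mol; the step told here lies inside that range. With 2.2 kcal/mol taken off, the electronic barrier met the barrier with zero-point energy within 0.5 kcal/mol in at least four of five counted steps; the same serves for a further step of the class. The rule's answer for this step is 22.9 kcal/mol, the calculated barrier 23.0 kcal/mol; they part by 0.1 kcal/mol: inside the margin.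

How often such an estimate holds was counted on some computed cases of the class; for further cases it may hold less often.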